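Question: for the ring closure `C/[C:9]([CH:1]=[CH2:7])=[C:3](/C)N>>C[C:9]1=[CH:1][CH2:7][C@:3]1(C)N`, how high is the barrier, and how much does the number move when the level of theory is changed on fixed geometries?

Answer. Start with the groups on the reacting atoms in the reactant `C/[C:9]([CH:1]=[CH2:7])=[C:3](/C)N`. C3 carries a methyl group and the amino group and is doubly bonded to C9. C9 carries a methyl group of its own and is singly bonded to C1. C1 bears one hydrogen and is doubly bonded to C7, which is an unsubstituted methylene end. The four labelled carbons thus make a chain with C3 and C7 as its termini. In the product `C[C:9]1=[CH:1][CH2:7][C@:3]1(C)N` these termini are joined, so a carbocycle of four members has closed. C3-C7 forms. C3-C9 drops to a single bond. C9-C1 rises to a double bond. C1-C7 drops to a single bond. C3 ends as a carbon with four different neighbours, still holding its methyl and amino groups. At the saddle point the reacting atoms form a ring of four atoms.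

What does this closure cost, and does the product lie above or below the open chain? For the convention, what follows is electronic energy at B3LYP-D3(BJ)/def2-SVP in the gas phase wherever nothing else is named, with each barrier counted from the minimum at the reactant end of the path. The geometry's own level yields a barrier of 37.0 kcal/mol in electronic energy above the minimum at the reactant end of the path at B3LYP-D3(BJ)/def2-SVP in the gas phase. Across the step it yields a reaction energy in electronic energy between the minima at the two ends of the path at B3LYP-D3(BJ)/def2-SVP in the gas phase that comes to 10.9 kcal/mol.

How do these values move at the other levels? Take the one closest in name to begin with. There the single points yield a barrier of 37.4 kcal/mol in electronic energy above the minimum at the reactant end of the path at B3LYP/def2-SVP//B3LYP-D3(BJ)/def2-SVP in the gas phase. As for the shift, set against B3LYP-D3(BJ)/def2-SVP, B3LYP/def2-SVP//B3LYP-D3(BJ)/def2-SVP moves the barrier, counted from the minimum at the reactant end of the path, by 0.4 kcal/mol, which counts as about the same, both in electronic energy in the gas phase. The two ends of the path are separated by a reaction energy in electronic energy between the minima at the two ends of the path at B3LYP/def2-SVP//B3LYP-D3(BJ)/def2-SVP in the gas phase that comes to 10.9 kcal/mol.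

Next come the two levels with the other basis set. One of them returns a barrier of 39.4 kcal/mol in electronic energy above the minimum at the reactant end of the path at M06-2X/def2-TZVP//B3LYP-D3(BJ)/def2-SVP in the gas phase. In comparison, set against B3LYP-D3(BJ)/def2-SVP, M06-2X/def2-TZVP//B3LYP-D3(BJ)/def2-SVP raises the barrier, counted from the minimum at the reactant end of the path, by 2.4 kcal/mol, both in electronic energy in the gas phase. With it comes a reaction energy in electronic energy between the minima at the two ends of the path at M06-2X/def2-TZVP//B3LYP-D3(BJ)/def2-SVP in the gas phase that comes to 9.1 kcal/mol.

The remaining level returns a barrier of 37.9 kcal/mol in electronic energy above the minimum at the reactant end of the path at ωB97M-V/def2-TZVP//B3LYP-D3(BJ)/def2-SVP in the gas phase. Beside that stands a reaction energy in electronic energy between the minima at the two ends of the path at ωB97M-V/def2-TZVP//B3LYP-D3(BJ)/def2-SVP in the gas phase that comes to 6.9 kcal/mol. For the barrier, set against B3LYP-D3(BJ)/def2-SVP, ωB97M-V/def2-TZVP//B3LYP-D3(BJ)/def2-SVP moves the barrier, counted from the minimum at the reactant end of the path, by 0.9 kcal/mol, which counts as about the same, both in electronic energy in the gas phase.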